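`[H]/[N:9]=[N+:4](/[CH:8]=O)[CH-:5]C`

Student: In this rearrangement the formyl group moves from nitrogen to carbon; how does that look along the path, and how high is the climb?

Tutor: Let us begin with the bonds. C5-C8 forms and C8-N4 breaks. Nothing else has to be made or lost as drawn. The whole change, with labels, is `[H]/[N:9]=[N+:4](/[CH:8]=O)[CH-:5]C>>[H]/[N:9]=[N:4]\[CH:5](C)[CH:8]=O`.

Look at the reactant `[H]/[N:9]=[N+:4](/[CH:8]=O)[CH-:5]C`. N4 carries a formal positive charge and has three neighbours: N9, to which it is doubly bonded, the formyl carbon C8, and C5. C5 carries the formal negative charge, one hydrogen and a methyl group. The two charged atoms are directly bonded to each other. In the product `[H]/[N:9]=[N:4]\[CH:5](C)[CH:8]=O` both formal charges are gone. C8 now sits on C5, and N4 keeps only N9 and C5 as neighbours.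

The migrating carbon C8 leaves one atom and arrives at the atom next door. The reacting atoms are therefore C8, N4 and C5, and at the transition state they form a ring of three atoms.

That leaves several things open. Where along the bond changes does the transition state lie? How long are the two bonds to C8 there, and what are their bond orders? How high is the barrier? And where does the energy stand once the formyl group has arrived on C5?

Two conventions are needed for the walk along the path. For the energies, unless something else is named, an energy here is an electronic energy at B3LYP-D3(BJ)/def2-SVP in the gas phase, and a barrier is counted from the minimum at the reactant end of the path. For the electronic bookkeeping, the bond orders are of Wiberg's kind, in the IAO basis and the charges are IAO charges.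

As to the form of the path, the path runs in one stage. There is then one saddle point to look for, and the thing to watch there is C8 with its two partners, N4 on one side and C5 on the other. In the calculation, at 45% of the stretch of the path in which the bonds change the electronic energy at B3LYP-D3(BJ)/def2-SVP in the gas phase is 24.0 kcal/mol above the minimum at the reactant end of the path, with C5-C8 at 1.89 Å (bond order 0.45), C8-N4 at 1.63 Å (0.62). On its position, judged by how far the bond changes have come, the transition state is early.

The top of the path is the barrier of the step, which comes out as a 24.0 kcal/mol barrier in electronic energy above the minimum at the reactant end of the path at B3LYP-D3(BJ)/def2-SVP in the gas phase. A single-point energy on the same geometries yields a 22.9 kcal/mol barrier in electronic energy above the minimum at the reactant end of the path at ωB97M-V/def2-TZVP//B3LYP-D3(BJ)/def2-SVP in the gas phase.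

You may also ask at which place on the path each of the two bonds reaches the midpoint of its change. For the new bond, C5-C8 is half changed at 50% of the stretch of the path in which the bonds change. For the old one, C8-N4 is half changed at 55% of that stretch.

What remains is the product end. Look again at the same two distances from C8, and at the energy against the starting minimum. Close to the end of the bond changes, at 99% of the stretch of the path in which the bonds change the electronic energy at B3LYP-D3(BJ)/def2-SVP in the gas phase is 8.4 kcal/mol below the minimum at the reactant end of the path, with C5-C8 at 1.56 Å (bond order 0.90), C8-N4 at 2.13 Å (0.05).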